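`C[Si](C)(C)C/[C:5](=[C:7](\C)[CH3:1])[CH:6]=[O:3]`

C5 carries a trimethylsilylmethyl group and is bonded to the aldehyde carbon C6, whose oxygen is O3. C5 is double-bonded to C7, which carries two methyl groups. One of these is C1, and it bears H1.

What does the drawing ask of these atoms? `C[Si](C)(C)C/[C:5](=[C:7](\C)[CH3:1])[CH:6]=[O:3]>>C[Si](C)(C)C/[C:5]([C:7](C)=[CH2:1])=[CH:6]/[OH:3]`

As drawn, from left to right, this step is a [1,5] sigmatropic shift of hydrogen from a methyl group, cis to the carbonyl group, to the oxygen of an enone or enal, giving a dienol.

Which bonds have to change? H1-O3 forms and H1-C1 breaks. C1-C7 and C5-C6 each rise to a double bond, while C7-C5 and C6-O3 each drop to a single bond.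

What should such a change cost? The forecaster reasoned that the barrier would depend mainly on bending the chain into a ring and on partly breaking the strong H1-C1 bond. The forecaster expected the adjacent double bond to activate that bond. It expected the carbonyl oxygen to assist only modestly. The forecaster judged that the groups on C5 and C7 would have a small net effect.

And where should the step end? The forecaster expected an uphill step because it mistakenly judged a carbonyl bond to be stronger than a carbon-carbon double bond combined with the O3-H1 bond; the carbonyl side is stronger only when the H1-C1 bond is counted too. It thought that the new conjugated diene should soften that penalty.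

How high is the climb? Here the level is ωB97M-V/def2-TZVP//B3LYP-D3(BJ)/def2-SVP in the gas phase, energies are told in electronic energy and a barrier is measured from the reactant at its lowest located minimum, save where something else is named. This step faces a 30.2 kcal/mol barrier in electronic energy above the reactant at its lowest located minimum at ωB97M-V/def2-TZVP//B3LYP-D3(BJ)/def2-SVP in the gas phase. The blind forecast of 36.0 kcal/mol for the barrier in electronic energy above the reactant at its lowest located minimum at ωB97M-V/def2-TZVP//B3LYP-D3(BJ)/def2-SVP in the gas phase was 5.8 kcal/mol too high.

What do thermal terms do to that figure? Zero-point energy is the vibrational energy that a molecule keeps even at absolute zero. With it, the calculation shows a 27.4 kcal/mol barrier in electronic energy with zero-point energy above the reactant at its lowest located minimum at ωB97M-V/def2-TZVP//B3LYP-D3(BJ)/def2-SVP in the gas phase. Going from electronic energy to electronic energy with zero-point energy at B3LYP-D3(BJ)/def2-SVP in the gas phase lowers the barrier, counted from the reactant at its lowest located minimum, by 2.8 kcal/mol. Enthalpy comes next, with a 26.8 kcal/mol barrier in enthalpy above the reactant at its lowest located minimum at ωB97M-V/def2-TZVP//B3LYP-D3(BJ)/def2-SVP in the gas phase. Free energy then brings a 27.9 kcal/mol barrier in free energy (harmonic, 1 atm) above the reactant at its lowest located minimum at ωB97M-V/def2-TZVP//B3LYP-D3(BJ)/def2-SVP in the gas phase. Turning to the low modes yields a 27.9 kcal/mol barrier in free energy (low modes after Grimme, 1 atm) above the reactant at its lowest located minimum at ωB97M-V/def2-TZVP//B3LYP-D3(BJ)/def2-SVP in the gas phase. The standard state closes the series with a 27.9 kcal/mol barrier in free energy (low modes after Grimme, 1 M) above the reactant at its lowest located minimum at ωB97M-V/def2-TZVP//B3LYP-D3(BJ)/def2-SVP in the gas phase.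

What do other levels make of the same geometries? With the saddle point and the minima on both sides kept as optimised at B3LYP-D3(BJ)/def2-SVP, the barrier in electronic energy above the reactant at its lowest located minimum in the gas phase comes to 27.6 kcal/mol at B3LYP-D3(BJ)/def2-SVP, 32.9 kcal/mol at M06-2X/6-31G(d), 30.1 kcal/mol at M06-2X/def2-TZVP, 30.5 kcal/mol at ωB97X-D/6-311+G(d,p) and 30.2 kcal/mol at ωB97M-V/def2-TZVP. Each shift below is counted against the level of the geometries. Going from B3LYP-D3(BJ)/def2-SVP to M06-2X/6-31G(d)//B3LYP-D3(BJ)/def2-SVP, in electronic energy in the gas phase, raises the barrier, counted from the reactant at its lowest located minimum, by 5.3 kcal/mol. In the same way, going from B3LYP-D3(BJ)/def2-SVP to M06-2X/def2-TZVP//B3LYP-D3(BJ)/def2-SVP, in electronic energy in the gas phase, raises the barrier, counted from the reactant at its lowest located minimum, by 2.5 kcal/mol. Likewise, going from B3LYP-D3(BJ)/def2-SVP to ωB97X-D/6-311+G(d,p)//B3LYP-D3(BJ)/def2-SVP, in electronic energy in the gas phase, raises the barrier, counted from the reactant at its lowest located minimum, by 2.9 kcal/mol.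

Where does the step lead? The path has a reaction energy of 8.9 kcal/mol in electronic energy between the minima at the two ends of the path at ωB97M-V/def2-TZVP//B3LYP-D3(BJ)/def2-SVP in the gas phase. The two species show a reaction energy of 8.9 kcal/mol in electronic energy between the reactant and the product, each at its lowest located minimum at ωB97M-V/def2-TZVP//B3LYP-D3(BJ)/def2-SVP in the gas phase. The path also has a reaction energy of 10.7 kcal/mol in electronic energy between the minima at the two ends of the path at B3LYP-D3(BJ)/def2-SVP in the gas phase. The blind forecast of 10.0 kcal/mol for the reaction energy in electronic energy between the reactant and the product, each at its lowest located minimum at ωB97M-V/def2-TZVP//B3LYP-D3(BJ)/def2-SVP in the gas phase was 1.1 kcal/mol too high, which counts as a hit.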